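A: In `CC(C)/[C:3](=[C:6](\C)[CH-:4][N+:8](C)=[CH2:2])[CH3:10]>>CC(C)[C:3](/[C:6](C)=[CH:4]\[N:8](C)[CH3:2])=[CH2:10]`, which bonds change, and how high is the barrier of this step?

B: H10-C2 has to be made and H10-C10 has to be broken. As drawn, from left to right, this step is a [1,6] shift of hydrogen from a methyl group, cis to the dipole on the far carbon of the vinyl group, to the methylene end of a vinyl azomethine ylide, giving an N-methyl-1-aminodiene. Take the reactant atom by atom. N8 carries the formal positive charge; it bears a methyl group, a double bond to the methylene carbon C2 and a single bond to C4. C4 carries the formal negative charge and one hydrogen, and it is joined to C6. C6 bears a methyl group and a double bond to C3. C3 bears an isopropyl group and the methyl carbon C10, and H10 is one of the three hydrogens on C10. In the product `[CH2:10]=[C:3](/[C:6](C)=[CH:4]\[N:8](C)[CH3:2])C(C)C`, C10-C3 rises to a double bond, C3-C6 drops to a single bond, C6-C4 rises to a double bond and N8-C2 drops to a single bond. Both formal charges are gone: C2 is a methyl carbon on N8, which now bears two methyl groups, and C10 is a methylene end.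

The class here is one where one molecule passes through the saddle point; the barriers stand above the reactant at its lowest located minimum, and B3LYP-D3(BJ)/def2-SVP, gas phase, supplied energies, geometries and harmonic frequencies. Zero-point energy is what a molecule's vibrations keep at absolute zero; a barrier takes in its change from starting point to saddle point. A correction of -1.7 kcal/mol leads from this step's barrier of 3.7 kcal/mol in electronic energy to 2.0 kcal/mol with zero-point energy. Four in five of 127 counted steps of the class show a correction from -2.1 kcal/mol to -1.2 kcal/mol, median -1.6 kcal/mol; this step's correction lies inside that range. Taking 1.6 kcal/mol off the electronic barrier of each of these steps gave the one with zero-point energy to within 0.5 kcal/mol in at least four cases in five: the margin to keep. On this step the rule predicts 2.1 kcal/mol, the calculation finds 2.0 kcal/mol, 0.1 kcal/mol away, inside the margin.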